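Take the step as drawn: `CC(C)(C)/[CH:3]=[CH:1]/[CH2:4][Se@@:5](C)=[O:2]>>CC(C)(C)[C@H:3]([O:2][Se:5]C)[CH:1]=[CH2:4]`. What sits on the reacting atoms? C3 carries a tert-butyl group and a hydrogen, C1 a hydrogen, C4 is a methylene, and Se5 bears a methyl group beside O2. As drawn, from left to right, this step is a [2,3]-sigmatropic rearrangement of an allylic sulfoxide or selenoxide (the Mislow-Evans type).

What has to change? C3-O2 forms and C4-Se5 breaks. C1-C4 rises to a double bond, C3-C1 drops to a single bond, and Se5-O2 drops to a single bond. At the transition state the reacting atoms form a ring of five atoms.

What would one predict from this alone? The forecaster reasoned that the polarized selenium-oxygen bond and the weak and long selenium-carbon bond would leave the atoms well placed for the shift. It expected an early transition state with a small change of geometry. From this it guessed a figure for the barrier. The forecaster argued that a weak carbon-selenium bond and a polarized selenium-oxygen bond would be traded for a strong carbon-oxygen bond and a selenium-oxygen single bond. It expected the terminal alkene to cost something against the disubstituted alkene consumed. It concluded that the product should lie below the reactant.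

Those remain expectations. How high is the climb, and from where is it counted? Barriers are counted from the reactant at its lowest located minimum; unless something else is named they are given in electronic energy, in the gas phase, at ωB97M-V/def2-TZVP//B3LYP-D3(BJ)/def2-SVP. For this saddle point the calculation arrives at a barrier in electronic energy above the reactant at its lowest located minimum at ωB97M-V/def2-TZVP//B3LYP-D3(BJ)/def2-SVP in the gas phase that comes to 14.8 kcal/mol. The blind forecast of 15.0 kcal/mol for the barrier in electronic energy above the reactant at its lowest located minimum at ωB97M-V/def2-TZVP//B3LYP-D3(BJ)/def2-SVP in the gas phase came out 0.2 kcal/mol too high, which counts as a hit.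

A second starting point needs checking: the minimum that the path itself reaches on its reactant side. From there the climb comes out as a barrier in electronic energy above the minimum at the reactant end of the path at ωB97M-V/def2-TZVP//B3LYP-D3(BJ)/def2-SVP in the gas phase that comes to 14.8 kcal/mol.

What happens if the geometries stay and the method changes? On the geometries optimised at B3LYP-D3(BJ)/def2-SVP, the saddle point's and those of the minima on both sides, the barrier in electronic energy above the reactant at its lowest located minimum in the gas phase comes to 7.1 kcal/mol at B3LYP-D3(BJ)/def2-SVP, 7.2 kcal/mol at B3LYP-D3(BJ)/6-31G(d), 14.9 kcal/mol at M06-2X/def2-TZVP, 16.3 kcal/mol at ωB97X-D/def2-TZVP and 14.8 kcal/mol at ωB97M-V/def2-TZVP. Three of those figures can be set against the level that made the geometries. To begin with, going from B3LYP-D3(BJ)/def2-SVP to B3LYP-D3(BJ)/6-31G(d)//B3LYP-D3(BJ)/def2-SVP, in electronic energy in the gas phase, moves the barrier, counted from the reactant at its lowest located minimum, by 0.1 kcal/mol, which counts as about the same. For the second comparison, going from B3LYP-D3(BJ)/def2-SVP to M06-2X/def2-TZVP//B3LYP-D3(BJ)/def2-SVP, in electronic energy in the gas phase, raises the barrier, counted from the reactant at its lowest located minimum, by 7.8 kcal/mol. For the third, going from B3LYP-D3(BJ)/def2-SVP to ωB97X-D/def2-TZVP//B3LYP-D3(BJ)/def2-SVP, in electronic energy in the gas phase, raises the barrier, counted from the reactant at its lowest located minimum, by 9.2 kcal/mol.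

The last assumption to test is the absence of any surrounding medium. Two media were tried, each with two continuum models. In the first medium, going from the gas phase to a conductor-like polarizable continuum model of toluene at B3LYP-D3(BJ)/def2-SVP, in electronic energy, raises the barrier, counted from the reactant at its lowest located minimum, by 1.9 kcal/mol. With its second model, going from the gas phase to the SMD (solvation model based on density) continuum model of toluene at B3LYP-D3(BJ)/def2-SVP, in electronic energy, raises the barrier, counted from the reactant at its lowest located minimum, by 1.7 kcal/mol. In the other medium, going from the gas phase to a conductor-like polarizable continuum model of acetonitrile at B3LYP-D3(BJ)/def2-SVP, in electronic energy, raises the barrier, counted from the reactant at its lowest located minimum, by 3.5 kcal/mol. With that medium's second model, going from the gas phase to the SMD (solvation model based on density) continuum model of acetonitrile at B3LYP-D3(BJ)/def2-SVP, in electronic energy, raises the barrier, counted from the reactant at its lowest located minimum, by 3.4 kcal/mol.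

Where does the step lead? The path ends with a reaction energy of -15.5 kcal/mol in electronic energy between the minima at the two ends of the path at ωB97M-V/def2-TZVP//B3LYP-D3(BJ)/def2-SVP in the gas phase. The same minima carry a reaction energy of -18.1 kcal/mol in electronic energy between the minima at the two ends of the path at B3LYP-D3(BJ)/def2-SVP in the gas phase. The step also has a reaction energy of -15.5 kcal/mol in electronic energy between the separate, relaxed molecules of the two sides at ωB97M-V/def2-TZVP//B3LYP-D3(BJ)/def2-SVP in the gas phase. The blind forecast of -15.0 kcal/mol for the reaction energy in electronic energy between the separate, relaxed molecules of the two sides at ωB97M-V/def2-TZVP//B3LYP-D3(BJ)/def2-SVP in the gas phase came out 0.5 kcal/mol too high, which counts as a hit.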